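The forecaster thought at once of a polar match: each end of the one structure should find the opposite kind of end on the other.

The reaction is `COC(=O)[C:2]#[N+:3][S-:4].CCO[C:9]1=[CH:8]CCC1>>CCO[C@:9]12CCC[C@H:8]1[C:2](C(=O)OC)=[N:3][S:4]2`. As drawn, from left to right, this step is a 1,3-dipolar cycloaddition of a nitrile sulfide to an alkene. Partner A is `COC(=O)[C:2]#[N+:3][S-:4]`, which bears C2, N3 and S4, and partner B is `CCO[C:9]1=[CH:8]CCC1`, which bears C8 and C9.

What can be read from the drawing? Partner A carries the ester group on C2, and its chain runs from C2 through N3 to S4. Partner B carries the ethoxy group on C9, with C8 at the other end of its double bond. The new bonds are C2-C8 and S4-C9. C2-N3 is drawn triple on the left and double on the right, and C8-C9 drops to a single bond. The product holds two five-membered rings that share a bond.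

What did that first thought rest on? The forecaster reasoned that S4 was the nucleophilic end of partner A and that the ester group activated C2 as its electrophilic end. It reasoned that the ethoxy group would donate into the double bond of partner B and make C8 nucleophilic, and that C9 would best tolerate positive charge.

How long should the two new bonds be at the transition state? The forecaster expected the donation from partner B into C2 to make C2-C8 the tighter contact. It argued that S4-C9 would stay long, since sulfur was large and soft and formed long bonds.

How far along should the transition state lie? The forecaster reasoned that a strongly exothermic addition with matched polarities should reach its transition state early, with little geometric advance.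

And the barrier? The forecaster judged its height from the reactive dipole and the activated double bond.

Now the calculation. Its saddle point has a single imaginary frequency of 272i cm-1. Of the stretching of the two forming bonds in the imaginary mode, C2-C8 makes up 81%.

Where does the carbon-carbon contact stand? The optimised structure places C2-C8 at 2.19 Å at the transition state. The forecast of 2.20 Å for C2-C8 is 0.01 Å longer than the calculated value and counts as a hit.

The sulfur-carbon contact comes next. The same structure has S4-C9 at 3.26 Å. The forecast of 2.65 Å for S4-C9 is 0.61 Å shorter than the calculated value. The product, for its part, has C2-C8 at 1.51 Å at the product end of the path and S4-C9 at 1.90 Å.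

The bond orders are of Wiberg's kind, in the IAO basis and the charges are IAO charges, at B3LYP-D3(BJ)/def2-SVP. With that measure, the saddle point shows a bond order of 0.30 for C2-C8 at the transition state and a bond order of 0.12 for S4-C9. Beside them stand a bond order of 2.10 for C2-N3 and a bond order of 1.49 for C8-C9. C2-C8 has made 30% of its change in bond order, and S4-C9 has made 13% of its change in bond order. The two forming bonds have made 22% of their change in bond order on average. The blind forecast that the transition state would be early holds: this is an early transition state.

What does it cost to reach this structure? What follows is electronic energy with zero-point energy at ωB97M-V/def2-TZVP on geometries from B3LYP-D3(BJ)/def2-SVP in the gas phase wherever nothing else is named, with each barrier counted from the complex of the two partners. Each partner pays to take up its shape at the saddle point: the electronic distortion energy of partner A at B3LYP-D3(BJ)/def2-SVP in the gas phase, 12.1 kcal/mol, is larger than that of partner B, 5.6 kcal/mol. Against that stands an electronic interaction energy of -17.9 kcal/mol between the two distorted partners at the transition state at B3LYP-D3(BJ)/def2-SVP in the gas phase.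

Over the whole path the calculation finds a reaction energy of -47.8 kcal/mol in electronic energy with zero-point energy between the minima at the two ends of the path at ωB97M-V/def2-TZVP//B3LYP-D3(BJ)/def2-SVP in the gas phase.

The height of the saddle point remains. With the saddle point and the minima on both sides kept as optimised at B3LYP-D3(BJ)/def2-SVP, the barrier in electronic energy with zero-point energy above the complex of the two partners in the gas phase comes to 9.9 kcal/mol at B3LYP-D3(BJ)/def2-SVP, 8.8 kcal/mol at PBE0-D3(BJ)/def2-SVP, 12.7 kcal/mol at ωB97X-D/def2-SVP, 14.0 kcal/mol at ωB97X-D/def2-TZVP and 13.4 kcal/mol at ωB97M-V/def2-TZVP. The blind forecast of 11.0 kcal/mol for the barrier in electronic energy with zero-point energy above the complex of the two partners at ωB97M-V/def2-TZVP//B3LYP-D3(BJ)/def2-SVP in the gas phase lies 2.4 kcal/mol under the calculated value.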